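In `CC(C)C[C:7](=[O:8])[CH:4]=[C:3]=[O:9].C[C:5]#[CH:6]>>CC(C)C[c:7]1[o:8][c:5](C)[cH:6][c:3](=[O:9])[cH:4]1` the bonds to be made are O8-C5 and C3-C6, and the pi bonds to be given up lie in O8-C7, C4-C3 and C5-C6. The step drawn here, read from left to right, is a [4+2] cycloaddition of an alpha-oxoketene with an alkyne to a 4H-pyran-4-one.

In the alpha-oxoketene `CC(C)C[C:7](=[O:8])[CH:4]=[C:3]=[O:9]`, O8 is double-bonded to C7, C7 is singly bonded to C4, and C4 is double-bonded to C3, which carries a second double bond to O9. C7 is the ketone carbon and bears the isobutyl group, attached through its methylene end. C4 bears one hydrogen, and C3 bears none. The alkyne `C[C:5]#[CH:6]` is propyne, with a triple bond between C5 and C6: C5 bears the methyl group and C6 the terminal hydrogen.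

The new O8-C5 bond joins the ketone oxygen to the methyl-bearing alkyne carbon. The new C3-C6 bond joins the ketene carbon to the hydrogen-bearing alkyne carbon. In the same step O8-C7 drops to a single bond, C4-C3 drops to a single bond, and C7-C4 rises to a double bond. C5-C6, a triple bond in the alkyne, drops to a double bond.

The product `CC(C)C[c:7]1[o:8][c:5](C)[cH:6][c:3](=[O:9])[cH:4]1` holds a new ring of six atoms: O8, C5, C6, C3, C4 and C7. O8 now lies between C7 and C5 as the ring oxygen. C5 keeps its methyl group and C6 its hydrogen, C3 carries O9 as a carbonyl oxygen outside the ring, and C7 keeps the isobutyl group.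

Gas phase, electronic energies, barriers from the separated molecules; the geometries come from B3LYP-D3(BJ)/def2-SVP. The barrier of this step: 12.2 kcal/mol at B3LYP-D3(BJ)/def2-SVP; 20.1 kcal/mol at ωB97M-V/def2-TZVP; the move, +7.9 kcal/mol. Of its class 127 steps are computed alike: for them that move has a median of +7.4 kcal/mol, and eight of ten lie between +6.1 kcal/mol and +8.2 kcal/mol: this step lies inside that span. What to allow for on a next step of this class computed alike: 1.3 kcal/mol around the barrier at B3LYP-D3(BJ)/def2-SVP with the class's median added, as in eight of ten or more of these steps. On this step itself 12.2 kcal/mol with the median added gives 19.6 kcal/mol, 0.5 kcal/mol from the 20.1 kcal/mol at ωB97M-V/def2-TZVP: within that allowance; with nothing added the two barriers lie 7.9 kcal/mol apart; this step is itself among the 127 steps counted.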